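The bonds to be broken in `C[C@@H:3]([C:5]#N)[C@@H:7](N)[NH:6]N>>C/[CH:3]=[CH:7]/N.N#[C:5][NH:6]N` are C3-C5 and C7-N6, and N6-C5 forms. What changes in this step is this: a carbon-nitrogen bond forms, a carbon-carbon bond breaks, a carbon-nitrogen bond breaks and a carbon-carbon single bond becomes a double bond; the class of this step holds steps that start from one molecule, taken from two public data sets and computed anew, that share one pattern of such changes with it. Membership goes by the changing bonds and by which of them share an atom, not by what else the molecule bears; the largest member has 10 non-hydrogen atoms.

The reactant `C[C@@H:3]([C:5]#N)[C@@H:7](N)[NH:6]N` is one open chain. C3 bears a methyl group, one hydrogen and the cyano group, whose carbon is C5. C7 bears one hydrogen and an amino group, and its neighbours in the chain are C3 and N6. N6 bears one hydrogen and a terminal amino group, a hydrazine unit with C7 on its inner nitrogen. C3 and C7 are both stereocentres as drawn. The four labelled atoms are joined in a line, C5 to C3 to C7 to N6, and the new bond links the two ends of that line. N6-C5 forms, C3-C5 breaks, C7-N6 breaks and C7-C3 rises to a double bond. At the saddle point the reacting atoms form a ring of four atoms. Two molecules result: `C/[CH:3]=[CH:7]/N`, where the new double bond has the methyl group on C3 and the amino group on C7, and `N#[C:5][NH:6]N`, where the cyano carbon C5 now bears N6 with its hydrogen and terminal amino group.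

Both barriers are electronic energies in the gas phase, counted from the minimum at the reactant end of the path, on geometries from B3LYP-D3(BJ)/def2-SVP. Between B3LYP-D3(BJ)/def2-SVP and ωB97M-V/def2-TZVP this step's barrier moves by +7.7 kcal/mol: from 59.8 kcal/mol to 67.5 kcal/mol. Its class, 419 steps computed alike, has a median of +3.8 kcal/mol for that change, with eight of ten from +0.7 kcal/mol to +7.7 kcal/mol: this step lies at the upper edge of that span. The class's median move, +3.8 kcal/mol, is smaller than the allowance, so it is the allowance that counts; take the barrier at B3LYP-D3(BJ)/def2-SVP of a next step computed alike and add the median of its class; the barrier at ωB97M-V/def2-TZVP should lie within 3.9 kcal/mol of that: of the steps counted, eight of ten or more bear that out. Left as it stands, this step's 59.8 kcal/mol at B3LYP-D3(BJ)/def2-SVP lies 7.7 kcal/mol from its barrier at ωB97M-V/def2-TZVP; with the median added the sum reads 63.6 kcal/mol and misses by 3.9 kcal/mol: within the allowance. This step is one of the 419 steps counted.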